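`COC(=O)[C:2]1=[C:3](c2ccc(Cl)cc2)[N:6](C)[C:8](=[O:10])[C:1]1=[O:4]`

N6-C8 and C8-C1 are the two bonds that have to be broken in this reaction: `COC(=O)[C:2]1=[C:3](c2ccc(Cl)cc2)[N:6](C)[C:8](=[O:10])[C:1]1=[O:4]>>COC(=O)[C:2](/[C:3](c1ccc(Cl)cc1)=[N:6]/C)=[C:1]=[O:4].[C-:8]#[O+:10]`. The step drawn here, read from left to right, is a loss of carbon monoxide from a pyrrole-2,3-dione to an imidoylketene. The starting material is a five-membered ring of C1, C2, C3, N6 and C8. It holds two neighbouring carbonyl groups: C1 carries O4 as a ketone, and C8 carries O10 and is bonded to the ring nitrogen N6 as an amide. N6 also bears a methyl group. C3 bears a para-chlorophenyl group and is drawn with a double bond to C2, and C2 bears the methyl ester group. No new bond has to be made between atoms that start apart. With N6-C8 and C8-C1 broken, C8 and O10 are out of the ring as the small product, carbon monoxide. In that molecule C8-O10 rises to a triple bond, drawn with a negative charge on C8 and a positive charge on O10. The remaining atoms form an open chain. In it, N6-C3 rises to a double bond, and N6 is now an imine nitrogen. C2-C3 drops to a single bond. C1-C2 rises to a double bond, and C1 is now the central carbon of the ketene, with double bonds to both C2 and O4. C2 is the outer carbon of the ketene, bonded to the imine carbon C3. All barriers rest on electronic energies from B3LYP-D3(BJ)/def2-SVP; as its zero a barrier has the reactant at its lowest located minimum; nothing was optimised in a solvent model: the gas-phase geometries are kept, and the energy in such a model is computed on them as they are. This step's barrier stands at 45.8 kcal/mol in the gas phase and at 48.7 kcal/mol in a conductor-like polarizable continuum model of toluene; the shift with the change of medium is +2.9 kcal/mol. Across the 245 steps counted in this class, a median shift of +2.8 kcal/mol is found, and a span of +2.1 kcal/mol to +3.2 kcal/mol for eight of ten; this step belongs to those counted and lies within that span. When a further step of the class is taken up, add 2.8 kcal/mol to its barrier in the gas phase to estimate the one in the conductor-like model of toluene; that estimate has a margin of 0.7 kcal/mol (so far does the span reach from its median); the margin takes up the spread of the shift: how near a continuum model comes to a real solvent is another matter. This step's barrier by the rule is 45.8 kcal/mol plus 2.8 kcal/mol, which is 48.6 kcal/mol; the calculation in the conductor-like model of toluene gives 48.7 kcal/mol; the two lie 0.1 kcal/mol apart, inside the margin; without the 2.8 kcal/mol of the rule the gap is 2.9 kcal/mol.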